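How high is the barrier in this reaction: `C(CC)CCCCC#CC#C/[CH:1]=[CH:6]\C(=O)C.[CH:2]1[CH:3]=[CH:7]C[CH:5]=1.S=C(Nc1cc(C(F)(F)F)cc(C(F)(F)F)c1)Nc1cc(cc(C(F)(F)F)c1)C(F)(F)F>>C(CCC)CCCC#CC#C[C@H:1]1[C@@H:7]2C[C@@H:5]([CH:2]=[CH:3]2)[C@H:6]1C(=O)C.FC(c1cc(cc(C(F)(F)F)c1)NC(=S)Nc1cc(C(F)(F)F)cc(C(F)(F)F)c1)(F)F`?

In kind, the step is a Diels-Alder reaction of an unsaturated carbonyl compound with a thiourea beside it.

What has to change between the two sides of the arrow? C1 and C6 are the two carbons of the double bond in the substrate. In the cyclopentadiene, C7 and C3 share one double bond, C2 and C5 share the other, and a methylene group links C7 and C5. C1-C7 forms, and C6-C5 forms as well: two new carbon-carbon bonds. C1-C6 becomes a single bond. C7-C3 and C2-C5 drop to single bonds, and C3-C2 becomes double.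

Which groups sit on the reacting atoms? C1 carries a chain with two carbon-carbon triple bonds and a saturated alkyl tail behind them. C6 carries a carbonyl group with a methyl group on it. Each of the other reacting carbons carries one hydrogen and no group. The diaryl thiourea, with four trifluoromethyl groups on its two aryl rings and a hydrogen on each nitrogen, stands unchanged on both sides of the arrow, and no bond is drawn from it to the substrate or the cyclopentadiene. The neural network potential OrbMol v2 yielded both energies and geometries. The potential approximates ωB97M-V/def2-TZVPD. A small network taught on like steps at the potential's target DFT level corrected both geometries and energies.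

One new bond lies on the side of the chain and the other on the side of the carbonyl group. Do the two stand alike at the transition state, or does one side differ from the other? C6-C5 in the transition structure, 2.35 Å, is longer than C1-C7, 2.09 Å. Set beside these stand a C1-C7 distance of 1.57 Å at the product end of the path and a C6-C5 distance of 1.58 Å at the path's end.

How much bond is there in each of these contacts at the transition state, and what has become of the double bonds? Here GFN2-xTB gave the bond orders, of Wiberg's kind. The two new contacts show a bond order of 0.36 for C1-C7 at the transition state and a bond order of 0.22 for C6-C5. The carbons of the double bond in the substrate show a bond order of 1.37 for C1-C6. Across the four carbons of the cyclopentadiene stand a bond order of 1.42 for C7-C3, a bond order of 1.39 for C3-C2 and a bond order of 1.51 for C2-C5.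

That leaves the energy of this structure. From here on, the zero is the path's first minimum, with gas-phase electronic energy; in that minimum the molecules form one complex. The step has a 16.9 kcal/mol barrier. Only one starting conformer and arrangement of the partners was followed.

And how do the two sides of the arrow compare in energy? For the whole step the computation gives a -19.4 kcal/mol reaction energy from the first minimum to the last, the products lying together as one complex. The drawing leaves out a hydrogen bond from a hydrogen on nitrogen of the diaryl thiourea to a carbonyl oxygen of the substrate, present at the start and at the saddle point. The drawing leaves out a hydrogen bond from another hydrogen on nitrogen of the diaryl thiourea to a carbonyl oxygen, present at all three points. The carbonyl group on the alkene lies under the diene (endo), and the other approach is not told here.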